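At the reactant end of the path two separate molecules are drawn. One is the pyridine `Fc1cccc(-c2ccc[n:6]c2)c1`, a six-membered ring that holds the nitrogen N6 and bears a fluorinated benzene ring on a carbon one atom removed from N6. N6 has two ring neighbours and carries no oxygen. The other is the dioxirane `[CH2:8]1[O:3][O:5]1`, a three-membered ring of C8, O3 and O5 in which each atom is bonded to the other two. The whole step reads `Fc1cccc(-c2ccc[n:6]c2)c1.[CH2:8]1[O:3][O:5]1>>Fc1cccc(-c2ccc[n+:6]([O-:3])c2)c1.[CH2:8]=[O:5]`.

The step drawn here, read from left to right, is an oxidation of a pyridine at nitrogen to its N-oxide by a dioxirane.

Three bonds form or break in this drawing. N6-O3 forms, O3-O5 breaks and O3-C8 breaks. O3 moves from the three-membered ring to N6, and the drawn product `[O-:3][n+:6]1cccc(-c2cccc(F)c2)c1` carries a formal positive charge on N6 and a formal negative charge on O3. C8 and O5 stay joined and leave as `[CH2:8]=[O:5]`, in which O5-C8 rises to a double bond. Open at this stage are the place of the transition state on the path, its height and the sequence of the bond changes.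

The account now needs energies and bond orders. The setting, unless another is named: electronic energy, B3LYP-D3(BJ)/def2-SVP, the gas phase, with a barrier measured from the complex of the two partners. In addition, by bond order is meant the Wiberg bond order in the IAO basis. O3 is the atom to watch, with its drawn bonds to C8 and O5 and its new bond to N6. 23% of the way along the stretch of the path in which the bonds change, the electronic energy at B3LYP-D3(BJ)/def2-SVP in the gas phase lies 13.1 kcal/mol above the complex of the two partners; N6-O3 measures 2.00 Å (bond order 0.25), O3-O5 measures 1.73 Å (0.70), O3-C8 measures 1.38 Å (0.94).

Where does the transition state lie in this stretch? The transition state comes at 45% of the stretch of the path in which the bonds change.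

How high is that saddle point? The calculation finds a barrier of 16.7 kcal/mol in electronic energy above the complex of the two partners at B3LYP-D3(BJ)/def2-SVP in the gas phase. Taken at a second level of theory, the climb comes out as a barrier of 25.4 kcal/mol in electronic energy above the complex of the two partners at ωB97M-V/def2-TZVP//B3LYP-D3(BJ)/def2-SVP in the gas phase.

How far have the three bonds come at that point, judged by their orders? Early or late is judged here by the bond orders: on average the three forming and breaking bonds have come 37% of their way at the transition state (early under 40%, late over 60%), which makes it early; the place on the way, in per cent of the stretch, is a second measure.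

Which of them is in front there? At the transition state, O3-O5 is further along than N6-O3, and at the transition state, O3-O5 is further along than O3-C8. At the transition state, O3-C8 is less advanced than N6-O3.

Do O3-O5 and O3-C8, the two bonds that break at O3, change together or one after the other? Along the path O3-O5 changes before O3-C8. O3-O5 is half changed at 41% of the stretch of the path in which the bonds change, and O3-C8 is half changed at 69% of that stretch. The path has a single stage.

Now O3 again, between N6 on one side and the pair O5 and C8 on the other. 96% of the way along the stretch of the path in which the bonds change, the electronic energy at B3LYP-D3(BJ)/def2-SVP in the gas phase lies 21.8 kcal/mol below the complex of the two partners; N6-O3 measures 1.27 Å (bond order 1.22), O3-O5 measures 2.46 Å (0.06), O3-C8 measures 1.96 Å (0.20). At 96% of that stretch the path is not yet at its end: the energy there lies 16.7 kcal/mol above the minimum at the product end of the path. The step as drawn has a reaction energy of -38.5 kcal/mol in electronic energy between the minima at the two ends of the path at B3LYP-D3(BJ)/def2-SVP in the gas phase. This step's reaction energy is better taken from ωB97M-V/def2-TZVP, which on the same geometries gives -31.5 kcal/mol.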